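Question: the dienal `C=[C:3]([CH:4]=O)[CH:9]=[C:8](C)C` can rearrange in two ways by shifting its formyl group; which bonds change in each channel, how far have they come at each saddle point, and how do the two barriers compare?

Read the reactant as drawn. C3 bears three things: a terminal methylene group, the formyl carbon C4, and C9. C9 carries one hydrogen and is double-bonded to C8, and C8 bears two methyl groups. The formyl group therefore sits on the inner carbon of one double bond, one atom removed from C9 and two removed from C8.

Both channels give up the same bond: C3-C4 breaks. They differ in where C4 is bonded in the product. In channel 1, `C=[C:3]([CH:4]=O)[CH:9]=[C:8](C)C>>C=[C:3]=[CH:9][C:8](C)(C)[CH:4]=O`, C8-C4 forms, C8-C9 drops to a single bond and C3-C9 rises to a double bond. The product `C=[C:3]=[CH:9][C:8](C)(C)[CH:4]=O` is an open chain with two cumulated double bonds at C3 and a carbon C8 that bears four carbon substituents. In channel 2, `C=[C:3]([CH:4]=O)[CH:9]=[C:8](C)C>>C=[C:3]1[CH:9]([CH:4]=O)[C:8]1(C)C`, C4-C9 forms and C3-C8 forms, while C8-C9 drops to a single bond. The product `C=[C:3]1[CH:9]([CH:4]=O)[C:8]1(C)C` holds a three-membered ring of C3, C9 and C8, with the methylene group outside the ring on C3. In each channel the reacting atoms C3, C4, C8 and C9 make up a ring of four atoms at the transition state.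

What would one expect from the structures alone? The forecaster reasoned that the carbonyl carbon is a suitable migrating group for channel 1, and that its product would carry no small ring. The forecaster thought that the substituted C8 and the cumulated double bonds would add something to that barrier. For channel 2 the forecaster argued that the shift to C9 and the ring closure would have to be paid for at once. It reasoned that C3 and C8 would be pressed onto each other while C3-C4 was only partly broken. The forecaster expected that channel 1 would have the lower barrier, with a clear gap between the two.

Now the saddle points. A word on the measure: bond orders are Wiberg bond orders in the IAO basis, at B3LYP-D3(BJ)/def2-SVP on the data set's geometries. In channel 1, C8-C4 has made 48% of its change in bond order at the transition state of channel 1, and C3-C4 has made 56% of its change in bond order. The calculation gives a synchronicity of 0.92 at the transition state of channel 1. In channel 2 three bonds are to be asked about: C3-C8 has made 30% of its change in bond order at the transition state of channel 2, C4-C9 has made 82% of its change in bond order, and C3-C4 has made 40% of its change in bond order. On the two new bonds, at the transition state of channel 2, C3-C8 is less advanced than C4-C9. On the old and the new bond of the formyl carbon, C4-C9 is further along than C3-C4 at the transition state of channel 2. Setting the two saddle points side by side, the synchronicity at the transition state of channel 1, 0.92, is larger than that at the transition state of channel 2, 0.69. On their position, the transition state is central in both channels.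

Next the energies, and the convention for them: barriers are counted from the reactant as the data set optimised it on its own; unless something else is named they are given in electronic energy, in the gas phase, at B3LYP-D3/TZVP. The energies are the RGD1 data set's own, at B3LYP-D3/TZVP; the set assigned each saddle point to its reaction with a trained classifier and reports no path followed from any of them at a DFT level; bond orders and charges are ours, at B3LYP-D3(BJ)/def2-SVP on the data set's geometries. On the two product sides the calculation finds that the reaction energy in electronic energy at B3LYP-D3/TZVP in the gas phase (between the molecules of the two sides, each as the data set optimised it on its own) on channel 2, 20.8 kcal/mol, is higher than that on channel 1, 17.2 kcal/mol. On which barrier lies where: the blind forecast that channel 1 would have the lower barrier holds: the barrier in electronic energy at B3LYP-D3/TZVP in the gas phase (above the reactant as the data set optimised it on its own) on channel 2, 86.5 kcal/mol, is higher than that on channel 1, 77.7 kcal/mol. The calculation finds that the barrier in electronic energy at B3LYP-D3/TZVP in the gas phase (above the reactant as the data set optimised it on its own) of channel 2 lies 8.8 kcal/mol above that of channel 1. By these barriers, channel 1 is favoured over channel 2, of the channels that the data set holds from this reactant. On the size of the gap: the blind forecast of 15.0 kcal/mol for the gap by which channel 1 would lie below the other, both barriers taken in electronic energy at B3LYP-D3/TZVP in the gas phase (above the reactant as the data set optimised it on its own), came out 6.2 kcal/mol too large.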